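`C[Si](C)(C)[CH:5]=[C:2]=O.CC(C)=[C:6]=[O:7]`

A trimethylsilyl group and one hydrogen sit on C5 of the first ketene, `C[Si](C)(C)[CH:5]=[C:2]=O`, and C5 is double-bonded to C2, the carbon that carries the ketene oxygen. In the second ketene, `CC(C)=[C:6]=[O:7]`, two methyl groups sit on the carbon next to C6, and C6 is double-bonded both to that carbon and to O7. The right side is one molecule, `CC(C)=[C:6]1[C@H:5]([Si](C)(C)C)[C:2](=O)[O:7]1`. The step drawn here, read from left to right, is a [2+2] cycloaddition of two ketenes to a 4-alkylidene beta-lactone (the diketene type). The ring of the product has four atoms, three carbons and one oxygen. On the product side C5-C6 is a new bond, and C2-O7 is a new bond. C5-C2 drops to a single bond, and C6-O7 drops to a single bond. In the product C5 carries four different partners, the trimethylsilyl group, hydrogen, C2 and C6, and it is drawn as one stereocentre. C2 bears the carbonyl oxygen and O7, an ester linkage inside the ring. C6 bears O7 and has a double bond outside the ring to the carbon with the two methyl groups.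

All energies are electronic energies in the gas phase; a reaction energy is the difference between the separate, relaxed molecules of the two sides; only the level of the energy changes: the geometries are those of B3LYP-D3(BJ)/def2-SVP. At B3LYP-D3(BJ)/def2-SVP this step's reaction energy is -27.9 kcal/mol; at B3LYP-D3(BJ)/def2-TZVP it is -20.4 kcal/mol; the shift is +7.5 kcal/mol. In this class, with 134 steps counted, the same change of level shifts the reaction energy by +6.4 kcal/mol in the median, by +5.9 kcal/mol to +7.2 kcal/mol in eight of ten; this step, one of those counted, lies over that span. As to a further step of the class, its reaction energy at B3LYP-D3(BJ)/def2-SVP plus 6.4 kcal/mol stands for the one at B3LYP-D3(BJ)/def2-TZVP, usually to within 0.8 kcal/mol, that span's farthest reach from its median; the margin is on the shift between the two levels alone, not on how accurate either level is. On this step: -27.9 kcal/mol plus 6.4 kcal/mol gives -21.5 kcal/mol; the value computed at B3LYP-D3(BJ)/def2-TZVP is -20.4 kcal/mol, 1.1 kcal/mol away, outside the margin.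

How often such an estimate holds was counted on some computed cases of the class; for further cases it may hold less often.

For steps of this kind the more reliable ωB97M-V/def2-TZVP puts the reaction energy about 7 kcal/mol lower than B3LYP-D3(BJ)/def2-TZVP does, which would make it about -27 kcal/mol for this step.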